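`[Pd+:6]<-1<-2([c:1]3ccccc3/C=C3/C(/C(=C/c4c(cccc4)Cl)CCC3)=O)(<-[CH2:5]=[CH2:4]2)<-[P:3](C)(C)CCC[P:2]1(C)C`

Both sides of the step keep P2 and P3 on Pd6, and both keep the cyclohexanone ring with its chlorophenyl arm. The step reads `[Pd+:6]<-1<-2([c:1]3ccccc3/C=C3/C(/C(=C/c4c(cccc4)Cl)CCC3)=O)(<-[CH2:5]=[CH2:4]2)<-[P:3](C)(C)CCC[P:2]1(C)C>>[Pd+:6]<-1<-2([CH2:4][CH2:5][c:1]32ccccc3/C=C2\CCC/C(C2=O)=C\c2ccccc2Cl)<-[P:3](C)(CCC[P:2]1(C)C)C`.

What happens here is the shift of an aryl carbon from cationic palladium to a bound alkene. Pd6 carries P2, P3, C1 of the aryl ring and the alkene pair C4-C5. The structures and energies stem from OrbMol v2 (a neural network potential). Back to the drawing. Arrows in the drawing mark atoms through which ligands lend electrons to the metal, and arrows from neighbouring carbons stand for one side-on hold. The ligands on Pd6 at the start include bis(dimethylphosphino)propane. The complex carries a single positive charge, with no counterion. As drawn, C1-C5 forms, Pd6-C5 breaks, C4-C5 drops to a single bond, Pd6-C4 becomes a full single bond and Pd6-C1 loosens. C1 stays on Pd6 at the end in a looser hold, drawn as an arrow. At the start C1 stands across Pd6 from P3, at the end C4 from P2; forms with the ligands rearranged were left out. The alkene starts near the plane of the other ligands, so no turn from an upright form is in the barrier.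

The forecaster saw the drawing, the kind of step, the method and a note on the starting form, but no number. It read a four-centre migration and judged that a cationic metal held the alkene as an electrophile, only moderately, while an aryl group tilted its pi system and kept contact with the metal as the new bond formed; that pointed to a fairly low barrier. It weighed the alkyl diphosphine and the wide bite of the chelate, which pushed the aryl toward the alkene, against the strong pull of the group opposite C1, which already weakened Pd6-C1, and it let them roughly cancel. The ortho alkenyl group, it reasoned, held the ring roughly perpendicular to the coordination plane, the right geometry for migration, and the crowding it added was offset by relief as the aryl left. It judged that turning a pi bond into a carbon-carbon sigma bond was a strong gain, though the three-coordinate cation left behind was only partly compensated by the side-on contact of the ipso carbon with the metal. For the saddle point it pictured an early to central structure, with Pd6-C1 largely intact as the ipso carbon stayed bridging.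

Now the calculation. Bond lengths come first. C1-C5 is 2.03 Å at the saddle point, against 2.71 Å in the first minimum and 1.53 Å in the second minimum. The guess for C1-C5 at the transition state, 1.99 Å, lay 0.04 Å too short. Pd6-C1 is 2.07 Å in the first minimum and 2.15 Å at the saddle. For Pd6-C1 at the saddle point the forecast stood at 2.12 Å, 0.03 Å too short. Pd6-C5 is 2.36 Å in the first minimum, 2.31 Å at the transition state and 2.73 Å in the second minimum. Pd6-C4 is 2.11 Å at the transition state and 2.06 Å in the second minimum. C4-C5 moves from 1.35 Å in the first minimum to 1.42 Å in the transition state and to 1.53 Å in the second minimum.

OrbMol v2 was fitted to ωB97M-V/def2-TZVPD, and a small network trained at this level on like steps corrected the electronic energies. The barrier comes next. Barriers are counted from the first minimum, in gas-phase electronic energy, except where stated. The step needs a 7.8 kcal/mol barrier in electronic energy. The path was traced from a single initial conformer. The guess of 15.0 kcal/mol for the barrier in electronic energy was 7.2 kcal/mol too high. Thermal terms were taken from the uncorrected potential. I read 8.1 kcal/mol as the free energy of activation at 298 K and one atmosphere (Grimme's treatment of low modes). Counted from the start, the final form is 11.9 kcal/mol lower in electronic energy. In free energy at 298 K the end lies at -11.8 kcal/mol against the start. For end minus start in electronic energy the guess came to -14.0 kcal/mol, 2.1 kcal/mol too low.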